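On seeing `C[C:6]#[N+:5][CH2-:4].C1C[CH:2]=[CH:7]O1>>C[C:6]1=[N:5][CH2:4][C@@H:7]2OCC[C@H:2]12` the forecaster thought of a strongly nucleophilic dipole meeting an alkene polarized by its ring oxygen.

As drawn, from left to right, this step is a 1,3-dipolar cycloaddition of a nitrile ylide to an alkene. Partner A is `[CH2-:4][N+:5]#[C:6]C`, which bears C4, N5 and C6, and partner B is `[CH:2]1=[CH:7]OCC1`, which bears C2 and C7.

What do the drawings fix? C6 carries a methyl group and is joined to N5, and N5 is joined to the methylene end C4. In partner B the ring oxygen is bonded to C7, and C2 is the other alkene carbon. Two bonds form, C6-C2 and C4-C7, while C2-C7 drops to a single bond and N5-C6 drops from a triple to a double bond. The product has two fused five-membered rings.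

Where should the barrier lie? The forecaster reasoned that the ring oxygen would make C2 the electron-rich end and C7 the electron-poor end. The forecaster judged both partners to be electron rich, and it thought that a poor match for a nucleophilic dipole. That mismatch should push the barrier up. The forecaster also reasoned that the great reactivity of the dipole and a strongly exothermic closure should keep the barrier in check, and it expected dispersion between the two partners to lower the barrier somewhat.

Which forming bond should be the shorter? The forecaster reasoned that the highest occupied orbital of the dipole would be concentrated on C4 and the lowest unoccupied orbital of the alkene on C7, though it was probably mistaken about the dipole, since the highest occupied orbital of a simple nitrile ylide is usually taken to be larger on the nitrile carbon, here C6. The assumed pairing should favour C4-C7, and the forecaster expected that distance to be clearly the shorter of the two at the transition state. Both forming bonds should still stand well beyond single-bond length.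

And where on the path should the transition state fall? The forecaster argued that a highly exothermic step and a very reactive dipole should put it early. It pictured long forming bonds and a dipole only beginning to bend.

What lies between the two partners and the product? The path passes through a saddle point with a single imaginary frequency of 383i cm-1.

How long are the forming bonds there? The optimised structure has C6-C2 measuring 2.43 Å at the transition state. The forecast of 2.46 Å for C6-C2 was 0.03 Å too long, which counts as a hit. The remaining new bond shows C4-C7 measuring 2.48 Å. The forecast of 2.28 Å for C4-C7 was 0.20 Å too short. C4-C7 at the transition state, 2.48 Å, is longer than C6-C2, 2.43 Å. Then the ring is complete, with C6-C2 measuring 1.52 Å at the product end of the path and C4-C7 measuring 1.55 Å.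

How high is the climb? Here the level is ωB97M-V/def2-TZVP//B3LYP-D3(BJ)/def2-SVP in the gas phase, energies are told in electronic energy and a barrier is measured from the separated molecules, save where something else is named. The partners pay for their new shapes and are repaid by their contact: the 12.1 kcal/mol of electronic energy to distort partner A, the 4.4 kcal/mol of electronic energy to distort partner B and the electronic interaction energy of -10.4 kcal/mol between them add up to the barrier of 6.1 kcal/mol in electronic energy above the separated molecules at B3LYP-D3(BJ)/def2-SVP in the gas phase. The electronic distortion energy of partner A at B3LYP-D3(BJ)/def2-SVP in the gas phase, 12.1 kcal/mol, is larger than that of partner B, 4.4 kcal/mol. The calculation settles on a barrier that comes to 9.5 kcal/mol above the separated molecules, in electronic energy at ωB97M-V/def2-TZVP//B3LYP-D3(BJ)/def2-SVP in the gas phase. The blind forecast of 11.5 kcal/mol for the barrier in electronic energy above the separated molecules at ωB97M-V/def2-TZVP//B3LYP-D3(BJ)/def2-SVP in the gas phase was 2.0 kcal/mol too high, which counts as a hit.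

What does the whole step yield? The two sides of the reaction are separated by a reaction energy of -78.8 kcal/mol between the separate, relaxed molecules of the two sides, in electronic energy at ωB97M-V/def2-TZVP//B3LYP-D3(BJ)/def2-SVP in the gas phase.

How much charge has crossed between the partners at the saddle point? By bond order is meant the Wiberg bond order in the IAO basis, by charge the IAO charge, at B3LYP-D3(BJ)/def2-SVP. Partner A has given up 0.07 e of charge at the transition state, and partner B has taken up 0.07 e of charge at the transition state.

How far have the bonds come? The two new bonds appear as C6-C2 with a bond order of 0.23 at the transition state and C4-C7 with a bond order of 0.24. Two bonds present from the start appear as C2-C7 with a bond order of 1.60 and C4-N5 with a bond order of 1.41. C6-C2 stands at 24% of its change in bond order, and C4-C7 stands at 25% of its change in bond order. On average the two forming bonds stand at 24% of their change in bond order. The blind forecast that the transition state would be early holds: this is an early transition state.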